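Start with the ring of atoms in which the bonds change, and write the reaction down as drawn: `[CH:9]#[N+:5][NH-:1].C/[CH:8]=[CH:2]/C>>C[C@@H:8]1[CH:9]=[N:5][NH:1][C@H:2]1C`. As drawn, from left to right, this step is a 1,3-dipolar cycloaddition of a nitrile imine to an alkene.

At the saddle point the reacting atoms form a ring of five atoms, C9, N5, N1, C2 and C8, taken in that order around. Three of those links already exist in the partners, and the other two have to be made.

The nitrile imine is `[CH:9]#[N+:5][NH-:1]`, a chain of three heavy atoms. C9 is the terminal carbon. It carries one hydrogen and no other group, and it is drawn with a triple bond to N5. N5 bears the formal positive charge and has no hydrogen. N1 sits at the other end of the chain, bears the formal negative charge and carries one hydrogen.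

The alkene is `C/[CH:8]=[CH:2]/C`. Its two reacting atoms, C8 and C2, are joined by the double bond. Each carries one hydrogen and one methyl group, and the two methyl groups are drawn trans across that double bond. So the alkene brings a methyl group to each end of the new connections, while the nitrile imine brings only hydrogen to its two ends, C9 and N1.

Now the account of the bonds. C9-C8 forms, joining the terminal carbon of the chain to one alkene carbon. N1-C2 forms, joining the other end of the chain to the other alkene carbon. C8-C2 drops to a single bond. C9-N5 is drawn triple in the reactant and double in the product. Both formal charges are gone in the product `C[C@@H:8]1[CH:9]=[N:5][NH:1][C@H:2]1C`, where N1 keeps its hydrogen and is bonded to C2. C9 keeps its hydrogen too. C8 and C2 are each drawn as stereocentres with their methyl group and hydrogen, and they stay bonded to each other.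

How far a bond has come means the share that it has made of its change in Wiberg bond order between the path's two ends; energies are electronic, at B3LYP-D3(BJ)/def2-SVP, in the gas phase, counted from the complex of the two partners. 12.0 kcal/mol up to the saddle point, -57.0 kcal/mol from end to end of the path. The saddle point has C9-C8 at 2.25 Å (bond order 0.28) and N1-C2 at 2.48 Å (bond order 0.20). The 273 steps of its class, computed alike, have a median of 23% for how far the two forming bonds have come at the saddle point, and eight of ten lie between 19% and 26%; here it is 24% on the mean: this step lies inside that span. Up to a reaction energy of -56.0 kcal/mol, their median, these steps make up the more downhill half, with saddle points at a median of 22%; the other half at 25%: in this class the bonds have come less far at the saddle points of the more downhill steps; this step is of the more downhill half. Its class beside two others computed alike, in the order of their median reaction energies; each gives that median and the median of how far the bonds have come at the saddle points: this step's own class, 273 steps: -56.0 kcal/mol, 23%; 614 steps of the kind a hetero-Diels-Alder reaction of a diene with a heterodienophile: -15.4 kcal/mol, 43%; 46 steps of the kind a 1,3-shift of a silyl group from nitrogen to oxygen: +9.2 kcal/mol, 51%. A next step of this step's class has 4 points to allow for around the class's median: eight of ten or more of its steps keep within that; less far the more downhill that next step is.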